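To make and to break in `CO[C:1]([O:9][C@H:5](C(F)(F)F)[CH:7]=[CH2:8])=[CH2:6]>>CO[C:1](=[O:9])[CH2:6][CH2:8]/[CH:7]=[CH:5]/C(F)(F)F`: C6-C8 forms, O9-C5 breaks. As drawn, from left to right, this step is a Claisen-type [3,3]-sigmatropic rearrangement of an allyl vinyl or allyl aryl ether, sulfide or amine. Now the reactant, atom by atom. C1 carries three things: a methoxy group, O9, and a double bond to the methylene end C6. O9 is the ether oxygen bridging C1 and C5. C5 is the stereocentre of the molecule: it bears a hydrogen, a trifluoromethyl group, O9 and C7. C7 is the inner carbon of a vinyl group, joined by a double bond to its terminal methylene C8. Read along the bonds, that makes a chain of six atoms: C6, C1, O9, C5, C7, C8, with a double bond at each end and O9-C5 in the middle. The two termini, C6 and C8, are both methylene carbons, and they are the atoms that get joined. Neither the methoxy group nor the trifluoromethyl group has a bond that changes. Four further bonds change order. C1-O9 rises to a double bond. C5-C7 rises to a double bond. C6-C1 drops to a single bond. C7-C8 drops to a single bond. The product is an open-chain methyl ester: C1 now bears O9 as a carbonyl oxygen, the methoxy group and C6; C6 and C8 are linked methylene carbons; C7 and C5 share a trans double bond, and C5, with its trifluoromethyl group, is no longer a stereocentre. At the saddle point the reacting atoms C1, C6, C8, C7, C5 and O9 form a ring of six atoms, in a boat shape. Both barriers are electronic energies in the gas phase, counted from the reactant at its lowest located minimum, on geometries from B3LYP-D3(BJ)/def2-SVP. From B3LYP-D3(BJ)/def2-SVP to ωB97M-V/def2-TZVP this step's barrier goes from 20.7 kcal/mol to 27.1 kcal/mol: by +6.4 kcal/mol. That move has a median of +6.1 kcal/mol in its class (2,091 steps computed alike) and runs from +4.8 kcal/mol to +7.6 kcal/mol in eight of ten: this step lies inside that span. What to allow for on a next step of this class computed alike: 1.5 kcal/mol around the barrier at B3LYP-D3(BJ)/def2-SVP with the class's median added, as in eight of ten or more of these steps. For this step the sum is 26.8 kcal/mol and the barrier at ωB97M-V/def2-TZVP 27.1 kcal/mol: 0.3 kcal/mol apart, within the allowance.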